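Drawn as `CO[C@:7]12[CH:5]=[CH:8][C@H:2]([O:1][C:11]1=O)[CH:10]=[C:9]2C(F)(F)F`, the trifluoromethyl member has a methoxy group on C7, and C7 also holds the carbonyl carbon C11 of a lactone bridge whose oxygen O1 ends on C2. The step as drawn is `CO[C@:7]12[CH:5]=[CH:8][C@H:2]([O:1][C:11]1=O)[CH:10]=[C:9]2C(F)(F)F>>CO[c:7]1[cH:5][cH:8][cH:2][cH:10][c:9]1C(F)(F)F.O=[C:11]=[O:1]`. C7-C11 and C2-O1 break; carbon dioxide leaves, and the six ring carbons remain as a benzene ring.

The second member, `CO[C@:7]12[CH:5]=[CH:8][C@H:2]([CH:10]=[C:9]1SC)[O:1][C:11]2=O`, carries a methylthio group on C9 in place of the trifluoromethyl group. C9 stands on neither breaking bond; it is bonded to C7, the atom that loses C7-C11.

The forecaster reasoned that positive charge would build on the ring at C7. The forecaster argued that a trifluoromethyl group should pull electron density away from C9 and C7 and should make that cationic ring harder to form. It reasoned that a methylthio group should tolerate that positive charge or slightly support it. The forecaster expected the distance of one bond from that centre to temper the gap between the members. It expected the methylthio member to have the lower barrier.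

Unless something else is named, an energy here is an electronic energy at ωB97M-V/def2-TZVP on geometries from B3LYP-D3(BJ)/def2-SVP in the gas phase, and a barrier is counted from the reactant at its lowest located minimum. The blind forecast that the methylthio member would have the lower barrier holds: the barrier in electronic energy above the reactant at its lowest located minimum at ωB97M-V/def2-TZVP//B3LYP-D3(BJ)/def2-SVP in the gas phase for the trifluoromethyl member, 17.9 kcal/mol, is higher than that for the methylthio member, 16.4 kcal/mol. On the size of the gap, the blind forecast of 1.5 kcal/mol for the gap by which the methylthio member would lie below the other, both barriers taken in electronic energy above the reactant at its lowest located minimum at ωB97M-V/def2-TZVP//B3LYP-D3(BJ)/def2-SVP in the gas phase, came out exactly right, which counts as a hit. In the calculation, the barrier in electronic energy above the reactant at its lowest located minimum at ωB97M-V/def2-TZVP//B3LYP-D3(BJ)/def2-SVP in the gas phase of the methylthio member lies 1.5 kcal/mol below that of the trifluoromethyl member.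

The transition states come next. By bond order is meant the Wiberg bond order in the IAO basis, at B3LYP-D3(BJ)/def2-SVP. The breaking bond on C7, the neighbour of C9, is C7-C11. How far has it come in each member? The share of its change in bond order that C7-C11 has made at the transition state of the trifluoromethyl member, 34%, is larger than that at the transition state of the methylthio member, 26%. Within the methylthio member, at the transition state of the methylthio member, C7-C11 is less advanced than C2-O1. For the second breaking bond and the mean of the pair, the two members are about the same in the mean share of their change in bond order that the two breaking bonds have made and the share of its change in bond order that C2-O1 has made, all at the transition state.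

How evenly do the two bonds change? Here the synchronicity at the transition state of the methylthio member, 0.72, is smaller than that at the transition state of the trifluoromethyl member, 0.88. As for the position on the path, the transition state is early in both members.

Where does the step end, once carbon dioxide has left the ring? The reaction energy in electronic energy between the separate, relaxed molecules of the two sides at ωB97M-V/def2-TZVP//B3LYP-D3(BJ)/def2-SVP in the gas phase for the methylthio member, -46.0 kcal/mol, is higher than that for the trifluoromethyl member, -50.9 kcal/mol.

Finally, the barrier in electronic energy above the reactant at its lowest located minimum at B3LYP-D3(BJ)/def2-SVP in the gas phase for the trifluoromethyl member, 12.8 kcal/mol, is higher than that for the methylthio member, 11.4 kcal/mol.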